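I start from the reaction as drawn: `C[C:7]12O[CH:6]1[CH:1]2[CH:5]=O>>C[C:7]1=[CH:1][CH:6]([CH:5]=O)O1`. Which of the bonds that form or break has come furthest when the molecule reaches the transition state?

I read the left side. C7, C6 and C1 make a three-membered carbon ring. An oxygen bridges C7 and C6, so a second three-membered ring shares the C7-C6 edge. C7 also carries a methyl group. C1 carries the aldehyde group, and C5 is its carbonyl carbon.

Now the right side. I see a four-membered ring of the oxygen, C7, C1 and C6. C7 keeps its methyl group and its oxygen. The aldehyde group now hangs on C6.

I commit to the list of changes. C7-C6, the shared edge of the two small rings, breaks. C1-C5, which holds the aldehyde group on the ring, breaks. C6-C5 forms, and the aldehyde group arrives at the carbon next to the oxygen. C7-C1 rises to a double bond. The oxygen stays bonded to C7 and to C6 on both sides. At the transition state the reacting atoms C7, C6, C5 and C1 form a ring of four atoms.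

I go to the bonds, at the two ends of the path and at the point between them.

The Wiberg bond orders (IAO basis, at B3LYP-D3(BJ)/def2-SVP) of the bonds that change, each at the reactant end of the path, at the transition state and at the product end: C6-C5 0.02, 0.66, 0.96; C7-C6 0.96, 0.60, 0.02; C1-C5 1.01, 0.81, 0.03; C7-C1 0.92, 1.24, 1.74.

My opening question concerns the aldehyde carbon C5, which sits between its old partner C1 and its new partner C6. In the calculation, of the bonds that form or break, C6-C5, which forms, has come furthest at the transition state, 68% of its change in bond order, and C1-C5, which breaks, least, 20%.

Both bonds named there meet at C5. C6 is the ring carbon beside the oxygen. C1 is the ring carbon with only carbon and hydrogen neighbours.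

Next question. Does any of the four carbons change its charge along the way, and how much of that change is in place at the transition state?

The IAO charges on the labelled atoms, at B3LYP-D3(BJ)/def2-SVP, in e, each at the reactant end of the path, at the transition state and at the product end: C6 0.04, 0.09, 0.06; C7 0.21, 0.28, 0.24; C1 -0.18, -0.14, -0.28; C5 0.26, 0.20, 0.26.

For the way up from the reactant end, no labelled atom's charge moves by as much as 0.10 e on the way to the transition state. As for the timing along the whole path, about half of the shift in charge on the labelled atoms is done by the transition state.

One question is left. How high is this step? The computed path has a barrier of 36.7 kcal/mol in electronic energy above the minimum at the reactant end of the path at ωB97M-V/def2-TZVP//B3LYP-D3(BJ)/def2-SVP in the gas phase.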